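The frontier orbital energies of the two molecules in `Clc1ccc([N:3]=[N+:2]=[N-:8])cc1.CN(C)C(=O)[C:6]#[N:7]>>CN(C)C(=O)[c:6]1[n:3](-c2ccc(Cl)cc2)[n:2][n:8][n:7]1` are the place to begin, and the molecules need names for that: partner A is `[N-:8]=[N+:2]=[N:3]c1ccc(Cl)cc1`, which bears N2, N3 and N8, and partner B is `CN(C)C(=O)[C:6]#[N:7]`, which bears C6 and N7. The step drawn here, read from left to right, is a 1,3-dipolar cycloaddition of an organic azide to a cyano group.

Partner A has the HOMO of partner A at -6.4 eV at B3LYP-D3(BJ)/def2-SVP and the LUMO of partner A at -1.3 eV at B3LYP-D3(BJ)/def2-SVP. Partner B has the HOMO of partner B at -7.5 eV at B3LYP-D3(BJ)/def2-SVP and the LUMO of partner B at -1.5 eV at B3LYP-D3(BJ)/def2-SVP. Which pairing of a filled orbital with an empty one lies closer? The gap from the HOMO of partner A to the LUMO of partner B at B3LYP-D3(BJ)/def2-SVP, 4.9 eV, is smaller than the gap from the HOMO of partner B to the LUMO of partner A at B3LYP-D3(BJ)/def2-SVP, 6.2 eV.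

What do the drawn structures demand? Two bonds form: N3-C6 and N8-N7. N3 is the azide nitrogen that carries the chlorophenyl ring, N2 is the central azide nitrogen with its formal positive charge, and N8 is the terminal one with its formal negative charge. On the other side, C6 is the cyano carbon, which carries the dimethylamide group through the carbonyl carbon, and N7 is the cyano nitrogen. The product, `CN(C)C(=O)c1nnnn1-c1ccc(Cl)cc1`, holds a five-membered ring of four nitrogen atoms and one carbon atom. Open questions remain: how far apart do the reacting atoms stand at the saddle point, and has one new bond come further than the other?

The optimised saddle point has 1.91 Å for N3-C6 and 2.07 Å for N8-N7 at the transition state. The same two bonds reach an N3-C6 distance of 1.36 Å at the product end of the path and an N8-N7 distance of 1.35 Å.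

To follow the bonds further, note that by bond order is meant the Wiberg bond order in the IAO basis, by charge the IAO charge, at B3LYP-D3(BJ)/def2-SVP. How far has each new bond come? N3-C6 has made 33% of its change in bond order at the transition state, and N8-N7 has made 29% of its change in bond order. At the transition state, N3-C6 and N8-N7 are about equally far along. What has become of the N2-N8 double bond and the C6-N7 triple bond by then? The saddle point shows an N2-N8 bond order of 2.13 at the transition state and a C6-N7 bond order of 2.43.

Where on the path does this structure lie, and how many stages does the path have? The saddle point is early, and along the path the bonds change in one stage.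

Which partner gives electrons on the way there? Partner A has given up 0.06 e of charge at the transition state, and partner B has taken up 0.06 e of charge at the transition state.

What does it cost to bend each partner into shape? Energies now enter the story. Unless the sentence names something else, read every energy as free energy (low modes after Grimme, 1 atm) at ωB97M-V/def2-TZVP on geometries from B3LYP-D3(BJ)/def2-SVP in the gas phase and every barrier as measured from the complex of the two partners. The electronic distortion energy of partner A at B3LYP-D3(BJ)/def2-SVP in the gas phase, 25.9 kcal/mol, is larger than that of partner B, 8.4 kcal/mol. The interaction between the bent partners pays part of that bill: the 25.9 kcal/mol of electronic energy to distort partner A, the 8.4 kcal/mol of electronic energy to distort partner B and the electronic interaction energy of -17.6 kcal/mol between them add up to the barrier of 16.7 kcal/mol in electronic energy above the separated molecules at B3LYP-D3(BJ)/def2-SVP in the gas phase.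

How high is the step itself, in free energy? The calculation gives a 30.4 kcal/mol barrier at ωB97M-V/def2-TZVP//B3LYP-D3(BJ)/def2-SVP in the gas phase, in free energy (low modes after Grimme, 1 atm), above the complex of the two partners.

And where does the step end? The path closes with a -20.1 kcal/mol reaction energy at ωB97M-V/def2-TZVP//B3LYP-D3(BJ)/def2-SVP in the gas phase, in free energy (low modes after Grimme, 1 atm), between the minima at the two ends of the path.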